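Start with what sits on the reacting carbons. The diene `F[C:4]([CH:5]=[CH2:2])=[CH2:3]` carries a fluorine on C4, one of its two inner carbons; C5 next to it bears only hydrogen, and both ends, C2 and C3, are plain methylene groups. The partner `O=C(C(F)(F)F)[CH:7]=[CH2:6]` is a vinyl ketone: C7 is bonded to the carbonyl carbon, which in turn holds a trifluoromethyl group, and C6 is a free methylene end.

The product `O=C(C(F)(F)F)[C@H:7]1[CH2:3][C:4](F)=[CH:5][CH2:2][CH2:6]1` tells which ends meet. C2-C6 forms and C3-C7 forms, so a cyclohexene results in which the ketone-bearing C7 stands next to C3, and C3 next to the fluorinated C4. Of the old double bonds, C2-C5 drops to a single bond, C4-C3 drops to a single bond and C6-C7 drops to a single bond, while C5-C4 rises to a double bond and keeps its fluorine.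

At the saddle point the reacting atoms form a ring of six atoms, with the diene s-cis and the approach endo. This structure and the minima on both sides were optimised at B3LYP-D3(BJ)/def2-SVP in the gas phase; every other level named below is a single point on those structures.

For somebody who wants to quote a barrier for this step, two things are open. By how much does the number differ when another level is put on the same structures? And which way does each change go?

A word on conventions comes before any number: energies are given in electronic energy at B3LYP-D3(BJ)/def2-SVP in the gas phase, unless something else is named, and a barrier is counted from the separated molecules.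

Keeping to this level's own method and exchanging the basis set comes first. In electronic energy in the gas phase, the change from B3LYP-D3(BJ)/def2-SVP to B3LYP-D3(BJ)/6-31G(d)//B3LYP-D3(BJ)/def2-SVP moves the barrier, counted from the separated molecules, by 0.6 kcal/mol, which counts as about the same. With the triple-zeta set, in electronic energy in the gas phase, the change from B3LYP-D3(BJ)/def2-SVP to B3LYP-D3(BJ)/def2-TZVP//B3LYP-D3(BJ)/def2-SVP raises the barrier, counted from the separated molecules, by 4.2 kcal/mol.

Next come the two other methods. In electronic energy in the gas phase, the change from B3LYP-D3(BJ)/def2-SVP to M06-2X/6-311+G(d,p)//B3LYP-D3(BJ)/def2-SVP raises the barrier, counted from the separated molecules, by 4.5 kcal/mol. For the remaining one, in electronic energy in the gas phase, the change from B3LYP-D3(BJ)/def2-SVP to PBE0-D3(BJ)/def2-SVP//B3LYP-D3(BJ)/def2-SVP lowers the barrier, counted from the separated molecules, by 1.8 kcal/mol.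

Now the barriers themselves, in the same order of levels: the barrier in electronic energy above the separated molecules in the gas phase, always with the saddle point and the minima on both sides as optimised at B3LYP-D3(BJ)/def2-SVP, comes to 6.8 kcal/mol at B3LYP-D3(BJ)/def2-SVP, 6.2 kcal/mol at B3LYP-D3(BJ)/6-31G(d), 11.1 kcal/mol at B3LYP-D3(BJ)/def2-TZVP, 11.3 kcal/mol at M06-2X/6-311+G(d,p) and 5.0 kcal/mol at PBE0-D3(BJ)/def2-SVP.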